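The methyl member is drawn as `C[C:1]#[N+:4][O-:5].[CH2:6]=[O:9]>>C[C:1]1=[N:4][O:5][CH2:6][O:9]1`, and the hydrogen member as `[CH:1]#[N+:4][O-:5].[CH2:6]=[O:9]>>[CH:1]1=[N:4][O:5][CH2:6][O:9]1`. The pair shown is made of two reactions of a single class: each time, from left to right as drawn, a 1,3-dipolar cycloaddition of a nitrile oxide to a carbonyl group.

One group separates the two: the methyl member carries a methyl group on C1, and the hydrogen member carries a hydrogen atom there. The left-hand side of each reaction holds two separate molecules. One is a nitrile oxide, with C1 triply bonded to N4, a formal positive charge on N4 and a formal negative charge on O5. The other is a carbonyl molecule, with C6 doubly bonded to O9. The right-hand side holds one neutral five-membered ring of C1, N4, O5, C6 and O9. Two bonds are new there, C1-O9 and O5-C6. C1-N4, triple on the left, is double on the right, and O9-C6 drops to a single bond. On both sides the changed group stands directly on C1, an atom whose bonds change; on the right-hand side it is a substituent of the ring.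

Either member's reaction energy is a difference between the separate, relaxed molecules of the two sides: right-hand side less left-hand side; reaction energies are ranked with their signs, the more negative being the lower, and not ranked at 1.0 kcal/mol or less apart; in the solvent model no structure is relaxed again: reactants and products stand as optimised in the gas phase; the four reaction energies are electronic energies, computed at B3LYP-D3(BJ)/def2-SVP.

In the gas phase, -36.7 kcal/mol is computed as the reaction energy of the methyl member, -35.0 kcal/mol as that of the hydrogen member: the methyl member is lower in reaction energy by 1.7 kcal/mol.

The reaction energies in a conductor-like polarizable continuum model of acetonitrile are -34.4 kcal/mol (the methyl member) and -33.5 kcal/mol (the hydrogen member): too close to call, the difference being 0.9 kcal/mol.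

The hydrogen member's reaction energy less the methyl member's equals the energy of an exchange on paper, in which the hydrogen member's reaction runs forwards and the methyl member's backwards.

The step from the gas phase to the conductor-like model of acetonitrile changes the reaction energy of the methyl member by +2.3 kcal/mol and that of the hydrogen member by +1.5 kcal/mol; the difference between the two changes by 0.8 kcal/mol, from +1.7 kcal/mol to +0.9 kcal/mol.

From 42 reactions of this class 42 pairs were formed and counted: this change of medium shifts a reaction energy by 2.7 kcal/mol and the difference within a pair by 0.4 kcal/mol, median sizes; in eight pairs out of ten the difference changes by at most 0.7 kcal/mol; a lower member can be named in the gas phase in 40 pairs: in the conductor-like model of acetonitrile the same member is lower in 37, the other in none, and the call is too close in 3; this pair is one of the pairs counted for the class.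

Given a further pair from this class, take the difference as it stands in the gas phase and use that value in the conductor-like model of acetonitrile: eight pairs out of ten stay within 0.7 kcal/mol; the ranking is kept in 37 of 40 ranked pairs; a difference changes by 0.4 kcal/mol in the median, a reaction energy on its own shifts by 2.7 kcal/mol: at least twice as much; agreement between the two settings is counted; the accuracy of the continuum model is a separate matter.

This pair: a change of 0.8 kcal/mol in the difference, outside the 0.7 kcal/mol that covers eight pairs in ten; and a ranking is possible in the gas phase (the methyl member lower) but not in the conductor-like model of acetonitrile.

How often such an estimate holds was counted on some computed cases of the class; for further cases it may hold less often.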